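`CC[C:7]#[N+:2][CH2-:5].C/[CH:9]=[CH:8]\[N+](=O)[O-]`

Two bonds have to be made, C7-C8 and C5-C9, going from left to right in `CC[C:7]#[N+:2][CH2-:5].C/[CH:9]=[CH:8]\[N+](=O)[O-]>>CC[C:7]1=[N:2][CH2:5][C@H:9](C)[C@@H:8]1[N+](=O)[O-]`. As drawn, from left to right, this step is a 1,3-dipolar cycloaddition of a nitrile ylide to an alkene. The left side holds two molecules. One is the nitrile ylide `[CH2-:5][N+:2]#[C:7]CC`: an ethyl group sits on C7, C7 is triply bonded to N2, which carries the formal positive charge, and N2 is bonded to the methylene carbon C5, which carries the formal negative charge. The other is the alkene `C/[CH:9]=[CH:8]\[N+](=O)[O-]`, whose double bond joins C8, bearing the nitro group, to C9, bearing the methyl group; these two groups are drawn cis. The right side holds one molecule, `CC[C:7]1=[N:2][CH2:5][C@H:9](C)[C@@H:8]1[N+](=O)[O-]`, a five-membered cyclic imine. C7 bonds to the nitro-bearing C8, and the methylene end C5 bonds to the methyl-bearing C9. C8-C9 drops to a single bond. The carbon-nitrogen triple bond of the ylide is a double bond in the product. No bond is gone entirely, and no atom leaves. The formal charges on N2 and C5 are gone from the product. C8 and C9 are stereocentres on the product side, each with one hydrogen. Each reaction energy is taken between the separate, relaxed molecules of the two sides; the geometries come from B3LYP-D3(BJ)/def2-SVP and stay the same at both levels; all energies are electronic energies in the gas phase. This step's reaction energy reads -73.0 kcal/mol at B3LYP-D3(BJ)/def2-SVP and -67.2 kcal/mol at B3LYP-D3(BJ)/def2-TZVP: a shift of +5.8 kcal/mol. For this class (262 counted steps), the median shift is +4.9 kcal/mol, with eight of ten between +4.1 kcal/mol and +5.8 kcal/mol; this step, one of those counted, lies at the upper end of that span. For a further step of this class, add 4.9 kcal/mol to its reaction energy at B3LYP-D3(BJ)/def2-SVP to estimate the one at B3LYP-D3(BJ)/def2-TZVP; 0.9 kcal/mol is the margin, that span's farthest reach from its median; such a margin covers the move from one level to the other and says nothing of the error left at the second. For this step the rule yields -73.0 kcal/mol plus 4.9 kcal/mol, that is -68.1 kcal/mol, against -67.2 kcal/mol at B3LYP-D3(BJ)/def2-TZVP; the difference, 0.9 kcal/mol, is inside the margin. B3LYP-D3(BJ)/def2-TZVP puts this step's reaction energy too high: on the same geometries ωB97M-V/def2-TZVP gives -79.7 kcal/mol.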